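Two bonds to keep straight in `c1cc[c:5]([N+:9]#[C-:6])c(C2CC2)c1>>c1cc[c:5]([C:6]#[N:9])c(C2CC2)c1`: C5-C6 forms and C5-N9 breaks. As drawn, from left to right, this step is a rearrangement of an isocyanide to a nitrile.

Left side, `[C-:6]#[N+:9][c:5]1ccccc1C1CC1`: a benzene ring with two groups on neighbouring ring carbons. One of those ring carbons is C5, which holds the isocyano group through N9. That group has two atoms: N9 is bonded to C5 and joined by a triple bond to the terminal carbon C6. N9 carries a formal plus charge and C6 a formal minus charge. The ring neighbour of C5 that carries the second group has no label; its group is a cyclopropyl group, a ring of three carbons attached by one single bond. The other ring neighbour of C5 carries only a hydrogen.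

Right side, `[N:9]#[C:6][c:5]1ccccc1C1CC1`: the nitrile. C5 holds C6 here, and C6 is joined by a triple bond to N9, so the cyano group is attached through its carbon. N9 is the terminal atom on this side. C6 has one bonded partner on the left and two on the right; N9 has two on the left and one on the right. Neither atom bears a formal charge in the nitrile.

Reaction energies are differences between the reactant and the product, each at its lowest located minimum; only the level of the energy changes: the geometries are those of B3LYP-D3(BJ)/def2-SVP; the comparison is of electronic energies in the gas phase. This step's reaction energy reads -19.5 kcal/mol at B3LYP-D3(BJ)/def2-SVP and -20.2 kcal/mol at ωB97M-V/def2-TZVP; that is a shift of -0.7 kcal/mol. For this class (192 counted steps), the shift has its median at -0.5 kcal/mol; -0.6 kcal/mol to -0.3 kcal/mol holds eight of ten; this step is among those counted and lies under that span. As to a further step of the class, the reaction energy at ωB97M-V/def2-TZVP is estimated as the one at B3LYP-D3(BJ)/def2-SVP less 0.5 kcal/mol, give or take 0.2 kcal/mol (how far the span above reaches from its median); the margin is on the shift between the two levels alone, not on how accurate either level is. Worked on this step, -19.5 kcal/mol less 0.5 kcal/mol makes -20.0 kcal/mol; at ωB97M-V/def2-TZVP the calculation gives -20.2 kcal/mol; the difference, 0.2 kcal/mol, is inside the margin; since the margin is the span's longer side, a step beyond the end nearer the median can still lie inside it.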